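What can be read off the drawings before any energy is known? In `C=C[N:9]=[N+:7]=[N-:8]` a vinyl group sits on N9, and N8 is the free end of the azide. In `C[C:5]([N+](=O)[O-])=[CH2:3]` C5 carries a methyl group and a nitro group, while C3 is a plain methylene end. In the product `C=C[N:9]1[N:7]=[N:8][CH2:3][C@@:5]1(C)[N+](=O)[O-]` N9-C5 forms and N8-C3 forms, so a five-membered ring closes. C5 ends up with four substituents other than hydrogen.

How high should the climb be? The forecaster reasoned that the nitro group would give a favourable orbital gap between the partners. It thought that the vinyl group on N9 would narrow that gap further. Against this, the forecaster expected the making of the quaternary centre at C5 and the loss of conjugation to add some cost back. For the reaction energy, the forecaster argued that two pi bonds would be traded for two sigma bonds. It also expected the lost stabilisation of the azide and of the nitroalkene to keep the energy release moderate.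

A barrier is only a number once its conventions are fixed: the level is ωB97M-V/def2-TZVP//B3LYP-D3(BJ)/def2-SVP in the gas phase and the energies are given in electronic energy, unless something else is named; a barrier is counted from the separated molecules. With that settled, the saddle point stands at an 18.6 kcal/mol barrier in electronic energy above the separated molecules at ωB97M-V/def2-TZVP//B3LYP-D3(BJ)/def2-SVP in the gas phase. On this height, the blind forecast of 18.0 kcal/mol for the barrier in electronic energy above the separated molecules at ωB97M-V/def2-TZVP//B3LYP-D3(BJ)/def2-SVP in the gas phase was 0.6 kcal/mol too low, which counts as a hit. The other side of the step is a -31.8 kcal/mol reaction energy in electronic energy between the separate, relaxed molecules of the two sides at ωB97M-V/def2-TZVP//B3LYP-D3(BJ)/def2-SVP in the gas phase. The blind forecast of -22.0 kcal/mol for the reaction energy in electronic energy between the separate, relaxed molecules of the two sides at ωB97M-V/def2-TZVP//B3LYP-D3(BJ)/def2-SVP in the gas phase was 9.8 kcal/mol too high.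

From where else can one count? The two partners form a complex, and from it the same saddle point shows a 23.7 kcal/mol barrier in electronic energy above the complex of the two partners at ωB97M-V/def2-TZVP//B3LYP-D3(BJ)/def2-SVP in the gas phase. At the level of the geometry itself, counted from the complex of the two partners the barrier in electronic energy at B3LYP-D3(BJ)/def2-SVP in the gas phase is 7.2 kcal/mol higher than counted from the separated molecules. The depth of the complex is no sharp number here: in a double-zeta basis close partners borrow each other's basis functions, and that lowers both the complex and the transition state by a few kcal/mol against the separated molecules.

What do other levels say on the same geometries? The answer of the calculation is that with the saddle point and the minima on both sides kept as optimised at B3LYP-D3(BJ)/def2-SVP, the barrier in electronic energy above the separated molecules in the gas phase comes to 12.3 kcal/mol at B3LYP-D3(BJ)/def2-SVP, 16.8 kcal/mol at M06-2X/6-311+G(d,p), 17.9 kcal/mol at ωB97X-D/6-311+G(d,p) and 18.6 kcal/mol at ωB97M-V/def2-TZVP.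

What does a surrounding medium do to the number? For acetonitrile, going from the gas phase to a conductor-like polarizable continuum model of acetonitrile at B3LYP-D3(BJ)/def2-SVP, in electronic energy, raises the barrier, counted from the separated molecules, by 1.4 kcal/mol. With the other model of this solvent, going from the gas phase to the SMD (solvation model based on density) continuum model of acetonitrile at B3LYP-D3(BJ)/def2-SVP, in electronic energy, moves the barrier, counted from the separated molecules, by 0.1 kcal/mol, which counts as about the same. For toluene, going from the gas phase to a conductor-like polarizable continuum model of toluene at B3LYP-D3(BJ)/def2-SVP, in electronic energy, moves the barrier, counted from the separated molecules, by 0.8 kcal/mol, which counts as about the same. Finally, going from the gas phase to the SMD (solvation model based on density) continuum model of toluene at B3LYP-D3(BJ)/def2-SVP, in electronic energy, moves the barrier, counted from the separated molecules, by 0.4 kcal/mol, which counts as about the same.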